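`CC[C:4](=[O:7])/[C:8](C)=[C:1](/C)[O:5][C:2](C)=O>>CC/[C:4]([O:7][C:2](C)=O)=[C:8](\C)[C:1](C)=[O:5]`

`CC[C:4](=[O:7])/[C:8](C(F)(F)F)=[C:1](/C)[O:5][C:2](C)=O>>CC/[C:4]([O:7][C:2](C)=O)=[C:8](\C(F)(F)F)[C:1](C)=[O:5]`

Read from left to right, both reactions drawn here are of one class: each is a 1,5-shift of an acyl group between the two oxygens of an enol ester of a 1,3-dicarbonyl compound.

What stays the same in the methyl member and the trifluoromethyl member is the reacting chain. Each reactant holds a carbonyl group, C4 double-bonded to O7, with an ethyl group on C4. C4 is bonded to C8, C8 is double-bonded to C1, and C1 carries a methyl group and the oxygen O5. O5 bears an acetyl group, whose carbonyl carbon is C2. In both reactions the acetyl group passes from one oxygen to the other: the bond O7-C2 forms and the bond O5-C2 breaks. Along the chain, C4-C8 rises to a double bond, C8-C1 drops to a single bond, C1-O5 rises to a double bond and O7-C4 drops to a single bond. The one group changed is the substituent on C8: a methyl group in the methyl member, a trifluoromethyl group in the trifluoromethyl member. C8 is an end of neither O7-C2 nor O5-C2; it stands between C4 and C1, two bonds from O7 and two bonds from O5, and the group on it takes part in no bond that changes. Each product is an enol ester in its turn, with the acetyl group on O7, and C1 and O5 make up the carbonyl group of a methyl ketone.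

The geometries come from the gas phase for both media; a gap is called only where it is larger than 1.0 kcal/mol; the kind of energy and the level stay the same throughout: electronic energy, at B3LYP-D3(BJ)/def2-SVP; either member's barrier starts from the reactant at its lowest located minimum. In the gas phase, the methyl member has a barrier of 12.7 kcal/mol and the trifluoromethyl member one of 10.1 kcal/mol; the trifluoromethyl member's is the lower by 2.6 kcal/mol. The methyl member comes to a barrier of 12.7 kcal/mol in a conductor-like polarizable continuum model of toluene, the trifluoromethyl member to one of 10.2 kcal/mol: the two lie 2.5 kcal/mol apart, and the trifluoromethyl member has the lower barrier. Going from the gas phase to the conductor-like model of toluene, the barrier of the methyl member moves by 0.0 kcal/mol, that of the trifluoromethyl member by +0.1 kcal/mol; with its sign, as the trifluoromethyl member's barrier less the methyl member's, the gap reads -2.6 kcal/mol and then -2.5 kcal/mol: a move of 0.1 kcal/mol. Taking the counted pairs of the class together, 311 pairs of 235 reactions, a single barrier moves by a median of 0.3 kcal/mol, the gap of a pair by a median of 0.2 kcal/mol, signs left aside; eight of ten gaps stay within 0.5 kcal/mol; of the 175 pairs whose gap is called in the gas phase, the order in the conductor-like model of toluene is the same in 158, the reverse in none and too close to call in 17; this pair is among those counted. For a further pair of this class, the gap in the conductor-like model of toluene is estimated as the gap in the gas phase, plus or minus 0.5 kcal/mol in eight cases of ten; against a gap's 0.2 kcal/mol, a barrier's own median move is 0.3 kcal/mol: more, but not twice as much; none of these numbers says how accurate the continuum model is. This pair's own move of the gap, 0.1 kcal/mol, lies within the 0.5 kcal/mol that covers eight cases of ten; the order of the two holds, with the trifluoromethyl member the lower in the gas phase as in the conductor-like model of toluene.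

How often such an estimate holds was counted on some computed cases of the class; for further cases it may hold less often.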